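You asked: what happens to the barrier of this cycloaddition when the ethyl group on the nitrogen is swapped for a cyclopropyl group?

Let us begin with the drawing, taking the cyclopropyl member: `C1CC1[N+:1](=[CH2:7])[O-:6].CC(C)OC[C:2]#[CH:5]>>CC(C)OC[C:2]1=[CH:5][O:6][N:1](C2CC2)[CH2:7]1`. The nitrone is `C1CC1[N+:1](=[CH2:7])[O-:6]`, and its ethyl counterpart is `[CH2:7]=[N+:1]([O-:6])CC`. In each of them N1 carries the varied group, a three-membered carbon ring in one and a two-carbon chain in the other. N1 is also bonded to O6 and to C7, and C7 holds two hydrogens. The partner is the alkyne `[CH:5]#[C:2]COC(C)C`, with a hydrogen on C5 and the isopropyl ether chain on C2. Two bonds form, C7-C2 and O6-C5, while C7-N1 drops to a single bond and C2-C5 drops from a triple to a double bond. The product ring has five atoms: C2, C5, O6, N1 and C7. The varied group therefore stands on an atom that forms no new bond, directly beside both atoms of the nitrone that do.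

Before any numbers, here is how a forecaster reasoned from the structures. The forecaster reasoned that the group could act only through its electronic influence on the nitrone pi system or through contact with the incoming alkyne. It reasoned that cyclopropyl would be a slightly better donor on nitrogen than ethyl. It thought that such a donor would raise the nitrone's occupied frontier orbital and help the interaction with the alkyne's empty orbital. It argued that the same donor would stabilise the nitrone's ground state, and that the transition state would partly forfeit this. The forecaster expected the two contributions to largely cancel. It judged that neither group would reach far toward the alkyne. The forecaster concluded that the two barriers would be essentially equal, and it expected any residual difference to leave the cyclopropyl member marginally less reactive.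

The level is ωB97M-V/def2-TZVP//B3LYP-D3(BJ)/def2-SVP in the gas phase, the energies are given in electronic energy and a barrier is counted from the separated molecules, unless something else is named. The blind forecast that the two barriers would come out about the same does not hold: the barrier in electronic energy above the separated molecules at ωB97M-V/def2-TZVP//B3LYP-D3(BJ)/def2-SVP in the gas phase for the cyclopropyl member, 11.7 kcal/mol, is lower than that for the ethyl member, 13.0 kcal/mol. Put as one figure, the barrier in electronic energy above the separated molecules at ωB97M-V/def2-TZVP//B3LYP-D3(BJ)/def2-SVP in the gas phase of the cyclopropyl member lies 1.3 kcal/mol below that of the ethyl member. The blind forecast of 0.5 kcal/mol for the gap between the two barriers in electronic energy above the separated molecules at ωB97M-V/def2-TZVP//B3LYP-D3(BJ)/def2-SVP in the gas phase came out 0.8 kcal/mol too small.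

Now look inside each transition state. The new bonds to ask about are C7-C2, at the methylene end beside N1, and O6-C5, at the oxygen on N1. The charges are IAO charges and the bond orders are of Wiberg's kind, in the IAO basis, at B3LYP-D3(BJ)/def2-SVP. The two members are about the same in the share of its change in bond order that C7-C2 has made, the share of its change in bond order that O6-C5 has made, the charge on C7, the charge on O6, the charge on C2 and the charge on C5, all at the transition state. At the transition state of the ethyl member, C7-C2 and O6-C5 are about equally far along. As for the position along the path, the transition state is early in both members.

The step ends at the ring, `CC(C)OCC1=CON(C2CC2)C1` for the cyclopropyl member and `CCN1CC(COC(C)C)=CO1` for the ethyl member. The reaction energy in electronic energy between the separate, relaxed molecules of the two sides at ωB97M-V/def2-TZVP//B3LYP-D3(BJ)/def2-SVP in the gas phase for the ethyl member, -51.2 kcal/mol, and that for the cyclopropyl member, -52.0 kcal/mol, are about the same. Finally, the same two transition states can be counted at the level of the geometries themselves: the barrier in electronic energy above the separated molecules at B3LYP-D3(BJ)/def2-SVP in the gas phase for the ethyl member, 7.9 kcal/mol, is higher than that for the cyclopropyl member, 6.4 kcal/mol.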